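`C/[N:5]=[N+:9](\C)[N-:1]C(=O)CC#N.N#CC[C:7]#[CH:6]>>C[N:5]1[N:9](C)[N:1](C(=O)CC#N)[CH:6]=[C:7]1CC#N`

`C/[N:5]=[N+:9](\C)[N-:1]C(=O)CC#N.C[C:7]#[CH:6]>>C[N:5]1[N:9](C)[N:1](C(=O)CC#N)[CH:6]=[C:7]1C`

Read from left to right, both reactions drawn here are of one class: each is a 1,3-dipolar cycloaddition of an azimine to an alkyne.

Both the cyanomethyl member and the methyl member start from one azimine, an open chain of three nitrogen atoms, N5, N9 and N1. N5 bears a methyl group and is drawn with a double bond to N9; N9 bears another methyl group and the formal positive charge; N1 bears the formal negative charge and a cyanoacetyl group, attached through its carbonyl carbon. The partner in both members is a terminal alkyne: C6 carries the hydrogen, and C7 is the inner alkyne carbon. In both members the two ends of the nitrogen chain add across the alkyne: N5-C7 forms and N1-C6 forms, and no bond breaks as drawn. N5-N9 drops to a single bond, and C7-C6 drops from a triple to a double bond. The one group that is changed sits on C7, an atom that gains a new bond: the cyanomethyl member has a methylene carrying a cyano group there, the methyl member a methyl group. Each product is a neutral five-membered ring of N5, N9, N1, C6 and C7, with a double bond between C7 and C6, methyl groups on N5 and N9, the cyanoacetyl group on N1, hydrogen on C6, and on C7 the group of its member.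

One set of geometries, from B3LYP-D3(BJ)/def2-SVP, serves both kinds of energy, and the harmonic frequencies come from there too; for either member a barrier is the height above the separated molecules; which barrier is the lower is said only for gaps over 1.0 kcal/mol; every barrier below is computed at B3LYP-D3(BJ)/def2-SVP in the gas phase; the free energies are for 298.15 K, each molecule taken as an ideal gas at 1 atm; from two separated molecules a barrier in free energy also counts the free motion that is lost when the two move as one at the saddle point, which the electronic energy leaves out. In electronic energy the calculation gives 4.5 kcal/mol for the cyanomethyl member and 7.9 kcal/mol for the methyl member: the cyanomethyl member has the lower one, by 3.4 kcal/mol. The cyanomethyl member comes to a barrier of 18.4 kcal/mol in free energy, the methyl member to one of 20.7 kcal/mol; the cyanomethyl member's is the lower by 2.3 kcal/mol. The barriers move by +13.9 kcal/mol for the cyanomethyl member and by +12.8 kcal/mol for the methyl member between electronic energy and free energy; the gap, the methyl member's barrier less the cyanomethyl member's, goes from +3.4 kcal/mol to +2.3 kcal/mol: a move of 1.1 kcal/mol. Over 532 counted pairs, made of 359 reactions of this class, a gap moves by 0.5 kcal/mol in the median where a barrier moves by 13.1 kcal/mol (sizes alone), and by 1.0 kcal/mol or less in eight pairs of ten; the order that is called in electronic energy, in 355 pairs, stands in free energy in 315, is turned round in 1 and is too close to call in 39; this pair is one of those counted. Where a further pair of the class comes in, carry the gap over from electronic energy to free energy unchanged and allow 1.0 kcal/mol, which covers eight cases of ten; a barrier by itself moves by 13.1 kcal/mol in the median, at least twice as far as a gap (0.5 kcal/mol); what is counted is how the change of the kind of energy carries through a pair, not the error of the harmonic treatment. Worked on this pair: a move of 1.1 kcal/mol, beyond the 1.0 kcal/mol that eight of ten keep; the pair's order holds: the cyanomethyl member has the lower barrier in electronic energy and in free energy.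

How often such an estimate holds was counted on some computed cases of the class; for further cases it may hold less often.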